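Let us start with what sits on the reacting atoms, and put the whole thing on the board: `COC(C)(C)[C:8]#[CH:3].C[BH:7]C>>COC(C)(C)/[CH:8]=[CH:3]/[B:7](C)C`. C3 is the end of the triple bond and carries one hydrogen. C8 is its other carbon, and it is joined to a carbon bearing two methyl groups and a methoxy group. B7 carries two methyl groups and H7. Reading across the arrow, C3-B7 is a new bond, C8-H7 is a new bond, and B7-H7 breaks.

As drawn, from left to right, this step is a hydroboration of an alkyne by a free monomeric borane, boron and hydrogen adding to one side over four centres.

What should we make of this from the structures alone? The forecaster reasoned that the empty orbital on boron would engage the triple bond at C3. It reasoned that positive character would build at C8 and that hydride transfer from boron would then quench it. The forecaster argued that B7-H7 would change before C8-H7, since the hydrogen would have to leave boron before it could settle on C8. The transition state should sit early in a strongly downhill process. The forecaster expected the addition to go readily from the complex of the two partners. The forecaster expected a single concerted stage without an intermediate.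

Now we walk the path from the reactant end. What follows is electronic energy at B3LYP-D3(BJ)/def2-SVP in the gas phase wherever nothing else is named, with each barrier counted from the complex of the two partners. By bond order is meant the Wiberg bond order in the IAO basis.

We keep our eyes on B7, C3 and C8. 2% into the stretch of the path in which the bonds change, the electronic energy at B3LYP-D3(BJ)/def2-SVP in the gas phase stands at 1.8 kcal/mol above the complex of the two partners; C3-B7 is 2.29 Å long (bond order 0.19), C8-H7 is 2.41 Å long (0.01), B7-H7 is 1.21 Å long (0.94).

Where on this stretch does the transition state lie? The transition state lies at 25% of the stretch of the path in which the bonds change. As to its position, the blind forecast that the transition state would be early holds: the three forming and breaking bonds have made 21% of their change in bond order at the transition state, on average: by that measure (under 40% early, over 60% late) it is early; where it lies on the way, in per cent of the stretch, is another measure. On the shape of the path, the blind forecast that the path would run in one stage holds: the path runs in one stage.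

How high is the climb to that saddle point? The calculation gives a 3.7 kcal/mol barrier in electronic energy above the complex of the two partners at ωB97M-V/def2-TZVP//B3LYP-D3(BJ)/def2-SVP in the gas phase. Beside it we write a 3.6 kcal/mol barrier in electronic energy above the complex of the two partners at B3LYP-D3(BJ)/def2-SVP in the gas phase. The blind forecast of 11.0 kcal/mol for the barrier in electronic energy above the complex of the two partners at B3LYP-D3(BJ)/def2-SVP in the gas phase lies 7.4 kcal/mol over the calculated value.

Do the three bonds change together or one after the other? C3-B7 reaches half of its change at 30% of the stretch of the path in which the bonds change, B7-H7 reaches half of its change at 41% of that stretch, and C8-H7 reaches half of its change at 43% of that stretch. For the pair B7-H7 and C8-H7, the blind forecast that B7-H7 would change before C8-H7 along the path stays open: the calculation does not settle it.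

We now look at H7, B7 and C8 once more. 76% into the stretch of the path in which the bonds change, the electronic energy at B3LYP-D3(BJ)/def2-SVP in the gas phase stands at 25.5 kcal/mol below the complex of the two partners; C3-B7 is 1.58 Å long (bond order 0.96), C8-H7 is 1.12 Å long (0.85), B7-H7 is 1.93 Å long (0.07).

The point at 76% of that stretch is not the path's end: its energy stands 24.6 kcal/mol above the minimum at the product end of the path. The step comes out at a -50.1 kcal/mol reaction energy in electronic energy between the minima at the two ends of the path at B3LYP-D3(BJ)/def2-SVP in the gas phase.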